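`C[C:6]([CH3:8])=[C:4](C)[N-:10][N+:5]#[C:9]c1ccncc1`

A pyridine ring sits on the nitrile carbon C9, the vinyl carbon C6 bears the methyl carbon C8 beside a second methyl group, and the vinyl carbon C4 carries a third methyl group next to N10. The step is drawn as `C[C:6]([CH3:8])=[C:4](C)[N-:10][N+:5]#[C:9]c1ccncc1>>C[C:6](=[CH2:8])/[C:4](C)=[N:10]\[N:5]=[CH:9]\c1ccncc1`. As drawn, from left to right, this step is a [1,6] shift of hydrogen from a methyl group, cis to the dipole on the far carbon of the vinyl group, to the nitrile carbon of an N-vinyl nitrile imine, giving an azine. This shift is one of two rival steps of this nitrile imine, and this calculation does not show it to beat the other, ring closure to a 4H-pyrazole. On the left stands the nitrile imine, neutral as a whole, with a formal negative charge on N10 and a formal positive charge on N5. N5-C9 is drawn there as a triple bond, and C6-C4 as the double bond of the vinyl group. On the right stands the azine, with no formal charge on any atom. The hydrogen H8 is bonded to C8 on the left and to C9 on the right, and the drawn chain between those two carbons runs through C6, C4, N10 and N5, six atoms counted from C8 to C9. H8-C9 is the new bond on the product side, and C9 there carries the former H8 beside the pyridine ring. H8-C8 is gone, and C8 stands as a methylene end. C8-C6 rises to a double bond. C4-N10 rises to a double bond. C6-C4 drops to a single bond. N5-C9 is drawn as a double bond on the product side. In this class one molecule becomes another; geometries, harmonic frequencies and energies are all computed at B3LYP-D3(BJ)/def2-SVP in the gas phase; both reaction energies are taken between the reactant and the product, each at its lowest located minimum, the reactant side's energy being taken off the product side's; each species counts as an ideal gas at 1 atm, 298.15 K; what is called the entropy term is minus the temperature times the change of entropy: plus where entropy is lost, minus where it is gained. The electronic reaction energy of this step, -20.6 kcal/mol, becomes -18.8 kcal/mol in free energy: the correction amounts to +1.8 kcal/mol. By itself the entropy term is +1.7 kcal/mol: no molecule is gained or lost, so almost none of the free motion becomes vibration, or vibration free motion; zero-point energy and thermal enthalpy make up the other +0.1 kcal/mol of the correction. Leaving the class aside and counting all 17,607 computed steps in which one molecule becomes another, none larger than 26 non-hydrogen atoms, the corrections centre on a median of +0.1 kcal/mol, with four in five between -1.6 kcal/mol and +3.1 kcal/mol; without a class to go by, the rule by the count of molecules gives the estimate: the electronic reaction energy itself, with a margin of 3.0 kcal/mol. Among 99 counted steps of this class the median correction is +1.4 kcal/mol; +0.6 kcal/mol to +2.5 kcal/mol holds four in five; this step's own correction lies inside that range. On a further step of the class the estimate of the reaction energy in free energy is its electronic reaction energy plus 1.4 kcal/mol, with a margin of 1.1 kcal/mol, and at least four in five of the counted corrections lie that near the median; the margins told here describe the correction's spread, not the reaction energy's accuracy; the class's margin, 1.1 kcal/mol, is more than half of its median correction's 1.4 kcal/mol: the class's rule tells the sign of the correction rather than its size. Worked on this step, the rule by the count of molecules keeps -20.6 kcal/mol; the calculation has -18.8 kcal/mol; the two lie 1.8 kcal/mol apart, inside the count's margin of 3.0 kcal/mol. With the class's median instead, -20.6 kcal/mol plus 1.4 kcal/mol makes -19.2 kcal/mol, 0.4 kcal/mol away from the computed -18.8 kcal/mol, inside the class's margin of 1.1 kcal/mol; here the class's rule comes nearer. This step's electronic reaction energy is better taken from ωB97M-V/def2-TZVP, which on the same geometries gives -29.7 kcal/mol.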